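`FC(F)[C:1]1=[CH:2]CCCC1.C[C:10](=[O:9])[O:8][OH:7]>>FC(F)[C@:1]12CCCC[C@H:2]1[O:7]2.C[C:10]([OH:9])=[O:8]`

`FC(F)(F)[C:1]1=[CH:2]CCCC1.C[C:10](=[O:9])[O:8][OH:7]>>FC(F)(F)[C@@:1]12CCCC[C@@H:2]1[O:7]2.C[C:10]([OH:9])=[O:8]`

The two reactions drawn here belong to one class: read from left to right, each is an epoxidation of an alkene by a peracid (the Prilezhaev reaction).

Same in both: the oxidant and the reacting core. The oxidant is peracetic acid: a methyl group on the carbonyl carbon C10, with O9 as the carbonyl oxygen and O8 as the single-bonded oxygen, which continues to O7, and O7 carries H7. The alkene is a cyclohexene with one substituent. Its ring has six carbons and one double bond. That double bond joins C1 and C2; C2 carries a hydrogen, C1 carries the substituent.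

The bond changes are identical in the two reactions. C1-O7 forms and C2-O7 forms, putting O7 on both alkene carbons. O7-O8 breaks. O7-H7 breaks and H7-O9 forms. C1-C2 drops to a single bond, C10-O9 drops to a single bond, and O8-C10 rises to a double bond.

Now the one change, the substituent itself. The difluoromethyl member has a difluoromethyl group there, a carbon with two fluorines and one hydrogen; the trifluoromethyl member has a trifluoromethyl group, a carbon with three fluorines. In each, the group sits directly on C1, an atom that gains a bond, and next to C2. None of the group's own bonds changes as drawn.

Each member gives an epoxide, a three-membered ring of two carbons and one oxygen fused to the six-membered carbocycle, with the group still in place. The other product is acetic acid in both.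

No structure is optimised anew for the other kind of energy: geometries and harmonic frequencies are those of B3LYP-D3(BJ)/def2-SVP; the barriers are told at B3LYP-D3(BJ)/def2-SVP, in the gas phase, all of them; no lower barrier is named where the two lie within 1.0 kcal/mol; a barrier means, for both members, the height above the separated molecules; 298.15 K and 1 atm, ideal gas, are the conditions of the free energies; at the saddle point the two molecules move as one: of two molecules' translation and rotation only one molecule's is left, and the free energy counts that loss where the electronic energy does not. In electronic energy, the difluoromethyl member has a barrier of 10.0 kcal/mol and the trifluoromethyl member one of 12.8 kcal/mol, a gap of 2.8 kcal/mol with the difluoromethyl member as the lower. In free energy the calculation gives 21.5 kcal/mol for the difluoromethyl member and 23.7 kcal/mol for the trifluoromethyl member; the difluoromethyl member's is the lower by 2.2 kcal/mol. The change from electronic energy to free energy moves the difluoromethyl member's barrier by +11.5 kcal/mol and the trifluoromethyl member's by +10.9 kcal/mol; the trifluoromethyl member's barrier less the difluoromethyl member's makes a gap of +2.8 kcal/mol before the change and of +2.2 kcal/mol after, a move of 0.6 kcal/mol. Across 551 counted pairs of 404 reactions in this class, a barrier's move has a median size of 10.9 kcal/mol, a gap's move one of 0.3 kcal/mol, and eight of ten gaps move by no more than 0.8 kcal/mol; counted over the 390 pairs whose gap is called in electronic energy: the same order in free energy in 361, the other order in none, too close to call in 29; this pair is one of those counted. If a further pair of this class is in question, what the gap is in electronic energy serves as the estimate in free energy, and 0.8 kcal/mol is what eight of ten keep within; against a gap's 0.3 kcal/mol, a barrier's own median move is 10.9 kcal/mol: twice as much or more; how true the harmonic treatment is lies outside these numbers. Here the gap moves by 0.6 kcal/mol and so lies within the 0.8 kcal/mol that eight of ten keep; the pair's order holds: the difluoromethyl member has the lower barrier in electronic energy and in free energy.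

How often such an estimate holds was counted on some computed cases of the class; for further cases it may hold less often.

B3LYP-D3(BJ)/def2-SVP puts the electronic barriers too low. On the same geometries ωB97M-V/def2-TZVP gives electronic barriers of 23.2 kcal/mol for the difluoromethyl member and 25.2 kcal/mol for the trifluoromethyl member, though it may overshoot there.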